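`C[C:8](C)=[NH:3].O1[CH2:2][CH:7]1[CH3:1]`

Look at the ring of atoms in which the bonds change: at the saddle point the reacting atoms form a ring of six, and you can trace it as C8, N3, H1, C1, C7, C2 and round again to C8. The two molecules that meet are the imine `C[C:8](C)=[NH:3]` and the epoxide `O1[CH2:2][CH:7]1[CH3:1]`, and what leaves is the single product `C[C:8](C)([NH2:3])[CH2:2]O[CH:7]=[CH2:1]`.

What has to happen around that ring? Read it off the drawings. C2-C8 forms, which joins the methylene carbon of the epoxide to the imine carbon. H1-N3 forms, which turns the imine nitrogen into an amino group. C7-C2 breaks, and this is the carbon-carbon bond of the epoxide, while the oxygen keeps both of its carbon neighbours and ends as an ether oxygen. C1-H1 breaks, which takes a hydrogen from the methyl group. C7-C1 rises to a double bond, and C8-N3 drops to a single bond. You have two bonds made and two bonds broken in the same step.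

Now the questions. How high is the barrier for this step? And how does the number differ when the energy is evaluated at another level on the same structures? Before any energy, fix the convention: barriers are counted from the separated molecules; unless something else is named they are given in electronic energy, in the gas phase, at B3LYP-D3(BJ)/def2-SVP.

With that settled, you can take all the levels at one go: the barrier in electronic energy above the separated molecules in the gas phase, always with the saddle point and the minima on both sides as optimised at B3LYP-D3(BJ)/def2-SVP, comes to 51.9 kcal/mol at B3LYP-D3(BJ)/def2-SVP, 59.7 kcal/mol at B3LYP/def2-SVP, 59.8 kcal/mol at M06-2X/def2-TZVP and 61.7 kcal/mol at ωB97M-V/def2-TZVP.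

Next you set each of the other levels against the level of the geometry, in the same order. To begin with, going from B3LYP-D3(BJ)/def2-SVP to B3LYP/def2-SVP//B3LYP-D3(BJ)/def2-SVP, in electronic energy in the gas phase, raises the barrier, counted from the separated molecules, by 7.7 kcal/mol. Then, going from B3LYP-D3(BJ)/def2-SVP to M06-2X/def2-TZVP//B3LYP-D3(BJ)/def2-SVP, in electronic energy in the gas phase, raises the barrier, counted from the separated molecules, by 7.8 kcal/mol. And for the remaining level, going from B3LYP-D3(BJ)/def2-SVP to ωB97M-V/def2-TZVP//B3LYP-D3(BJ)/def2-SVP, in electronic energy in the gas phase, raises the barrier, counted from the separated molecules, by 9.8 kcal/mol.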